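Start with what sits on the reacting atoms in `N#C[C@@H:5]1[C:4](=O)[CH:7]=[C:8]1c1ccoc1>>N#C/[CH:5]=[C:8](\c1ccoc1)[CH:7]=[C:4]=O`: C5 bears a cyano group and one hydrogen, C4 bears the ketone oxygen, C7 bears one hydrogen, and C8 bears a furan ring. As drawn, from left to right, this step is an electrocyclic ring opening of a cyclobutenone to a vinylketene.

The molecule on the left has a ring of four carbons; going round, these are C4, C7, C8 and C5, then back to C4. The ring holds one carbon-carbon double bond, between C7 and C8. C4 is the carbonyl carbon, with C5 and C7 as its ring neighbours, and its oxygen lies outside the ring. C5 is the one saturated ring carbon and a stereocentre as drawn: its four neighbours are hydrogen, the cyano carbon, C4 and C8. C8 carries no hydrogen; its three neighbours are C7, C5 and a furan carbon. That furan carbon has no bond to the furan oxygen. The cyano group and the furan ring therefore sit on neighbouring ring atoms, C5 and C8, while the carbonyl carbon C4 lies across the ring from C8.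

One molecule stands on each side of the arrow, and the atoms on the two sides are equal in number. C4-C5 breaks, and this opens the ring. C4-C7 rises to a double bond, C8-C5 rises to a double bond, and C7-C8 drops to a single bond.

New on the right is an open chain with a ketene end: C4 has double bonds to both C7 and its oxygen, and C5 has a double bond to C8. The stereocentre at C5 is gone, and the cyano group and the furan ring are drawn cis across that double bond.

Both barriers count from the minimum at the reactant end of the path, at B3LYP-D3(BJ)/def2-SVP, with geometries and harmonic frequencies of that level, as an ideal gas at 298.15 K and 1 atm; in this class one molecule passes through the saddle point. Added here are the changes in zero-point energy and thermal enthalpy and the entropy term, which is minus the temperature times the change in entropy. A correction of -1.3 kcal/mol leads from 17.2 kcal/mol in electronic energy to 15.9 kcal/mol in free energy. Over 96 counted reactions of the class: a median of -1.4 kcal/mol, -2.0 kcal/mol to -1.0 kcal/mol for four in five; here it lies inside that range. For a further reaction of the class: its electronic barrier less 1.4 kcal/mol, margin 0.6 kcal/mol: enough in at least four of five counted reactions. 17.2 kcal/mol less 1.4 kcal/mol leaves 15.8 kcal/mol; computed: 15.9 kcal/mol; the gap, 0.1 kcal/mol, lies inside the margin.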